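Read from `C1CC1[N+:1](=[CH2:9])[O-:7].FC(F)(F)[C:4]#[CH:3]>>FC(F)(F)[C:4]1=[CH:3][CH2:9][N:1](C2CC2)[O:7]1`, the bonds to be made are C9-C3 and O7-C4, while C9-N1 drops to a single bond and C3-C4 drops to a double bond. The step drawn here, read from left to right, is a 1,3-dipolar cycloaddition of a nitrone to an alkyne. The nitrone `[CH2:9]=[N+:1]([O-:7])C1CC1` contributes a chain of three atoms: C9, N1 and O7. C9 is a methylene end, bearing two hydrogens and joined to N1 by a double bond. N1 carries the formal positive charge, and its third substituent is a cyclopropyl group, a three-membered carbon ring attached through one ring carbon. O7 is bonded to N1 alone and carries the formal negative charge, which leaves the molecule neutral overall. The alkyne `[CH:3]#[C:4]C(F)(F)F` contributes two atoms, C3 and C4, joined by a triple bond. C3 is the terminal carbon and bears one hydrogen. C4 bears the trifluoromethyl group, whose carbon carries three fluorine atoms. Each partner therefore has two distinct ends, and the reaction as drawn pairs them in one particular way: the methylene carbon C9 joins the hydrogen-bearing C3, and O7 joins C4, the carbon with the trifluoromethyl group. The bonds to the cyclopropyl and trifluoromethyl groups stand outside the list of bonds that change. The product `FC(F)(F)[C:4]1=[CH:3][CH2:9][N:1](C2CC2)[O:7]1` holds a new five-membered ring of O7, N1, C9, C3 and C4, and the formal charges are gone. In this ring N1 bears the cyclopropyl group and three single bonds in all, C9 bears two hydrogens, C3 bears one hydrogen, and C4 bears the trifluoromethyl group and O7. Counted from the separated molecules; in this class two molecules meet at the saddle point; all at B3LYP-D3(BJ)/def2-SVP in the gas phase, the geometries and harmonic frequencies too. Vibrations keep half a quantum each even at absolute zero: the zero-point energy; its change on the way to the saddle point goes into the barrier. This reaction's barrier: 3.6 kcal/mol in electronic energy, 4.7 kcal/mol with zero-point energy; the correction is +1.1 kcal/mol. 203 reactions of the class are counted: their median correction is +1.1 kcal/mol, and four of five run from +0.8 kcal/mol to +1.4 kcal/mol. For a further reaction of the class: its electronic barrier plus 1.1 kcal/mol, margin 0.3 kcal/mol: enough in at least four of five counted reactions. Here: 3.6 kcal/mol plus 1.1 kcal/mol makes 4.7 kcal/mol, against 4.7 kcal/mol computed: 0.0 kcal/mol apart, inside the margin.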